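`C=CC[N+:5](=[CH2:3])[O-:1].FC(F)(F)[C:9]#[C:4]C(F)(F)F`

Start with the ring where the bonds change: five atoms, in the order O1, N5, C3, C9, C4. Three of them belong to one molecule and two to the other. The step as drawn: `C=CC[N+:5](=[CH2:3])[O-:1].FC(F)(F)[C:9]#[C:4]C(F)(F)F>>C=CC[N:5]1[CH2:3][C:9](C(F)(F)F)=[C:4](C(F)(F)F)[O:1]1`. As drawn, from left to right, this step is a 1,3-dipolar cycloaddition of a nitrone to an alkyne.

Left side, the nitrone: `C=CC[N+:5](=[CH2:3])[O-:1]`, holding O1, N5 and C3. N5 carries a formal plus charge and O1 a formal minus charge. C3 is a methylene end, double-bonded to N5. An allyl group sits on N5. O1 is a terminal atom here.

Also on the left, the alkyne: `FC(F)(F)[C:9]#[C:4]C(F)(F)F`, holding C9 and C4, joined by a triple bond. Each of these two carbons bears one trifluoromethyl group. The molecule is symmetric as drawn, and only the labels tell C9 from C4.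

Right side, one molecule: `C=CC[N:5]1[CH2:3][C:9](C(F)(F)F)=[C:4](C(F)(F)F)[O:1]1`, a neutral five-membered ring with O1 as a ring member. Two bonds form. The new bond C3-C9 joins the methylene end of the nitrone to one alkyne carbon, and the new bond O1-C4 joins the oxygen to the other alkyne carbon. C3-N5 drops to a single bond. C9-C4 drops to a double bond, and C9 and C4 are now the alkene carbons of the ring. C3 is the saturated ring carbon. The product side shows no formal charges.

The class is one in which two molecules become one; energies, geometries and harmonic frequencies alike come from B3LYP-D3(BJ)/def2-SVP, gas phase; the two reaction energies told here are taken between the separate, relaxed molecules of the two sides, as the product side's energy less the reactant side's. The electronic reaction energy of this step, -59.5 kcal/mol, becomes -55.9 kcal/mol with zero-point energy: the correction amounts to +3.6 kcal/mol. Joining two molecules into one turns part of their free motion into vibrations; each vibration holds zero-point energy even at absolute zero, and the product side carries more of that energy. Leaving the class aside and counting all 22,029 computed steps in which two molecules become one, none larger than 28 non-hydrogen atoms, the corrections centre on a median of +4.5 kcal/mol, with four in five between +3.4 kcal/mol and +5.6 kcal/mol; without a class to go by, the estimate is the electronic reaction energy plus 4.5 kcal/mol, give or take 1.1 kcal/mol. That margin comes from the classes counted, most of them cycloadditions, and holds less often outside them. For the 424 steps counted in this class alone the correction has a median of +3.9 kcal/mol and spans +3.3 kcal/mol to +4.3 kcal/mol in four cases of five; this step lies inside that range. For a further step of the class: add 3.9 kcal/mol to its electronic reaction energy to obtain the one with zero-point energy; margin 0.6 kcal/mol, as far as that range reaches from the median; neither margin says how accurate a reaction energy is at this level: each measures the spread of the correction. For this step the coarser estimate is -55.0 kcal/mol, the computed value -55.9 kcal/mol: 0.9 kcal/mol away, inside the coarser rule's margin of 1.1 kcal/mol. With the class known, -59.5 kcal/mol plus 3.9 kcal/mol comes to -55.6 kcal/mol, which leaves 0.3 kcal/mol to the computed -55.9 kcal/mol, inside the class's margin of 0.6 kcal/mol; here the class's rule comes nearer.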